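`C[N+:4](C)([O-:3])[CH2:1][CH:8]1CCCC1`

Let us write the changes on the board, atom by atom. H8-O3 forms, H8-C8 breaks, C1-N4 breaks, and C8-C1 rises to a double bond. The starting material is `C[N+:4](C)([O-:3])[CH2:1][CH:8]1CCCC1`. O3 carries the negative formal charge and N4 the positive one. N4 is bonded to the methylene carbon C1, C1 is bonded to C8, and C8 carries H8. The carbocycle that holds C8 has five members as drawn. On the right-hand side we have two molecules, `C[N:4](C)[OH:3]` and `C1CC[C:8](=[CH2:1])C1`, where the left-hand side had one.

What do we want to know? How high is the saddle point that all this passes through? And when one of us says "the barrier", which number is meant? One saddle point can be quoted in several kinds of energy, each of them correct, and we go through them one after another.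

To speak of energies at all we fix a convention: what follows is electronic energy at ωB97M-V/def2-TZVP on geometries from B3LYP-D3(BJ)/def2-SVP in the gas phase wherever nothing else is named, with each barrier counted from the reactant at its lowest located minimum. For the bare climb the calculation gives a barrier of 28.5 kcal/mol in electronic energy above the reactant at its lowest located minimum at ωB97M-V/def2-TZVP//B3LYP-D3(BJ)/def2-SVP in the gas phase.

Now we put the vibrations in, beginning with the zero-point term. With it, the same saddle point stands at a barrier of 23.9 kcal/mol in electronic energy with zero-point energy above the reactant at its lowest located minimum at ωB97M-V/def2-TZVP//B3LYP-D3(BJ)/def2-SVP in the gas phase. The thermal terms come next, and in the computed frequencies going from electronic energy to enthalpy at B3LYP-D3(BJ)/def2-SVP in the gas phase lowers the barrier, counted from the reactant at its lowest located minimum, by 4.5 kcal/mol. Quoted that way, our colleagues read a barrier of 24.1 kcal/mol in enthalpy above the reactant at its lowest located minimum at ωB97M-V/def2-TZVP//B3LYP-D3(BJ)/def2-SVP in the gas phase.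

What happens once we go on to the free energy? With every mode taken as harmonic, going from electronic energy to free energy (harmonic, 1 atm) at B3LYP-D3(BJ)/def2-SVP in the gas phase lowers the barrier, counted from the reactant at its lowest located minimum, by 4.9 kcal/mol. The number on the board is then a barrier of 23.7 kcal/mol in free energy (harmonic, 1 atm) above the reactant at its lowest located minimum at ωB97M-V/def2-TZVP//B3LYP-D3(BJ)/def2-SVP in the gas phase.

Then there is the standard state. The standard state of a free energy for dissolved species is a fixed reference concentration of each species, taken in place of the reference pressure of a gas. How does that choice show up for a step that starts from one molecule? Referred to the concentration, the harmonic treatment yields a barrier of 23.7 kcal/mol in free energy (harmonic, 1 M) above the reactant at its lowest located minimum at ωB97M-V/def2-TZVP//B3LYP-D3(BJ)/def2-SVP in the gas phase.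

One question remains: what do the softest vibrations do to the number when they are handled separately? With that treatment we arrive at a barrier of 23.8 kcal/mol in free energy (low modes after Grimme, 1 atm) above the reactant at its lowest located minimum at ωB97M-V/def2-TZVP//B3LYP-D3(BJ)/def2-SVP in the gas phase.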